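Question: for the rearrangement `C[C:9](=[O:5])[C:8](N)=O>>C[C-:9]=[O+:5][C:8](N)=O`, what do the barrier and the transition state look like when judged from the structures alone, and what does the calculation give?

The forecaster thought at once of a shift of the carbamoyl group from the ketone carbon to the ketone oxygen, and it pictured the product as a carbene drawn in an ylide form. The forecaster reasoned that the product gives up a strong carbon-oxygen double bond and that C9 would be left short of electrons. Some help was expected from the lone pair on the neighbouring oxygen, but the forecaster thought that this lone pair would also be claimed by the carbamoyl carbonyl group. The product should therefore lie high above the reactant. For the back reaction the forecaster assumed a small climb, since it thought that an acyl-type carbon could accept the oxygen lone pair as it migrates, though this mistakes the donor, which in that direction is the carbene carbon C9. The forecaster reasoned that the climb from the reactant would be the reaction energy plus that small climb. Because the step was expected to cost so much energy, the transition state should look like the carbene. The breaking carbon-carbon bond was expected to be clearly stretched beyond a normal single bond, though the forecaster argued that the small ring would limit the stretch. The new bond from oxygen to the carbamoyl carbon was expected to be somewhat longer than in the product.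

As drawn, the reactant `C[C:9](=[O:5])[C:8](N)=O` has C9 bonded to a methyl group, to O5 and to C8, and C8 carries the amino group and its own carbonyl oxygen. In the product `C[C-:9]=[O+:5][C:8](N)=O` the bond O5-C8 forms and C9-C8 breaks, so O5 stands between the two carbons. The reacting atoms C9, O5 and C8 make up a ring of three atoms at the transition state.

The saddle point and the energies at B97-D3/def2-mSVP are those of the data set of Grambow, Pattanaik and Green: electronic energies in the gas phase, each side as the set optimised it. The set checked that the motion of the imaginary mode fits the bonds that change and reports no path followed down from the saddle point. Bond orders (Wiberg, IAO basis) and IAO charges are ours, at B3LYP-D3(BJ)/def2-SVP on the set's geometries, as is any energy named at that level.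

The geometry comes before the energies. The optimised reactant has C9-C8 at 1.55 Å in the reactant, and the saddle point has C9-C8 at 1.86 Å at the transition state. On this breaking bond: the forecast of 2.05 Å for C9-C8 came out 0.19 Å too long. For the forming bond the saddle point shows O5-C8 at 1.60 Å, to be set beside O5-C8 at 1.46 Å in the product. The blind forecast of 1.65 Å for O5-C8 at the transition state came out 0.05 Å too long, which counts as a hit.

The bond orders describe the same three-membered ring. The computed values include a bond order of 0.58 for O5-C8 and a bond order of 0.40 for C9-C8, and the third side of the ring has a bond order of 1.54 for C9-O5. Expressed as shares of the whole change, O5-C8 has made 67% of its change in bond order, and C9-C8 has made 56% of its change in bond order. Averaged over both, the two forming and breaking bonds have made 61% of their change in bond order on average. As to where the saddle point stands between the two sides, the blind forecast that the transition state would be late holds: this is a late transition state.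

The charges on the migrating carbon are 0.37 e on C8 in the reactant and 0.56 e on C8 at the transition state. For the carbon that it leaves, the values are 0.34 e on C9 in the reactant and 0.11 e on C9 at the transition state.

Now the energies. The step comes with a reaction energy of 62.8 kcal/mol. For the back reaction the calculation finds a reverse barrier above the product that comes to 14.2 kcal/mol. In the forward direction there is a 77.0 kcal/mol barrier above the reactant. On that height, the blind forecast of 77.0 kcal/mol for the barrier came out exactly right, which counts as a hit.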